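`c1cc([S@@:3]([S:5][CH3:8])=[O:9])ccn1`

Notes to self on this elimination. S3 is a sulfinyl sulfur: it bears the double-bonded oxygen O9, a pyridine ring at the carbon opposite the ring nitrogen, and S5. S5 is a divalent sulfur bonded to S3 and to the methyl carbon C8.

The reaction as drawn: `c1cc([S@@:3]([S:5][CH3:8])=[O:9])ccn1>>[CH2:8]=[S:5].c1cc([S:3][OH:9])ccn1`.

The step drawn here, read from left to right, is a syn elimination of a thiosulfinate over five centres, giving a thiocarbonyl compound and a sulfenic acid.

Reading the drawing: H8-O9 forms, H8-C8 breaks, S5-S3 breaks, S3-O9 drops to a single bond, and C8-S5 rises to a double bond.

The forecaster thought the weak S5-S3 single bond should make this step easy. It reasoned that the sulfur on C8 should make H8 more willing to migrate. The forecaster argued that the electron-poor pyridine ring should weaken S5-S3 further. It concluded that these features should ease the step.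

For the overall energy, the forecaster reasoned that the thiocarbonyl pi bond was weak and that the sulfinyl bond given up was strong. It expected the split into two molecules to cost energy, and it thought the sulfenic acid on the ring should pay some of that back.

On to the calculation. Energies are given in electronic energy at ωB97M-V/def2-TZVP//B3LYP-D3(BJ)/def2-SVP in the gas phase and a barrier is counted from the reactant at its lowest located minimum, unless something else is named.

The saddle point comes out with a barrier of 29.4 kcal/mol at ωB97M-V/def2-TZVP//B3LYP-D3(BJ)/def2-SVP in the gas phase, in electronic energy, above the reactant at its lowest located minimum.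

The blind forecast of 27.0 kcal/mol for the barrier in electronic energy above the reactant at its lowest located minimum at ωB97M-V/def2-TZVP//B3LYP-D3(BJ)/def2-SVP in the gas phase came out 2.4 kcal/mol too low.

The count can also start on the path itself, and there the step shows a barrier of 29.4 kcal/mol at ωB97M-V/def2-TZVP//B3LYP-D3(BJ)/def2-SVP in the gas phase, in electronic energy, above the minimum at the reactant end of the path.

Now the methods. Level after level on the same structures (the saddle point and the minima on both sides, from B3LYP-D3(BJ)/def2-SVP), the barrier in electronic energy above the reactant at its lowest located minimum in the gas phase reads 17.7 kcal/mol at B3LYP-D3(BJ)/def2-SVP, 23.1 kcal/mol at M06-2X/6-31G(d), 27.4 kcal/mol at M06-2X/def2-TZVP and 29.4 kcal/mol at ωB97M-V/def2-TZVP.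

Taking the shifts one at a time, in electronic energy in the gas phase, the change from B3LYP-D3(BJ)/def2-SVP to M06-2X/6-31G(d)//B3LYP-D3(BJ)/def2-SVP raises the barrier, counted from the reactant at its lowest located minimum, by 5.4 kcal/mol.

Likewise, in electronic energy in the gas phase, the change from B3LYP-D3(BJ)/def2-SVP to M06-2X/def2-TZVP//B3LYP-D3(BJ)/def2-SVP raises the barrier, counted from the reactant at its lowest located minimum, by 9.7 kcal/mol.

That leaves where the step leads.

The path closes with an 11.4 kcal/mol reaction energy at B3LYP-D3(BJ)/def2-SVP in the gas phase, in electronic energy, between the minima at the two ends of the path.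

It also carries a 21.1 kcal/mol reaction energy at ωB97M-V/def2-TZVP//B3LYP-D3(BJ)/def2-SVP in the gas phase, in electronic energy, between the minima at the two ends of the path.

The two sides show a 24.3 kcal/mol reaction energy at ωB97M-V/def2-TZVP//B3LYP-D3(BJ)/def2-SVP in the gas phase, in electronic energy, between the separate, relaxed molecules of the two sides.

The blind forecast of 12.0 kcal/mol for the reaction energy in electronic energy between the separate, relaxed molecules of the two sides at ωB97M-V/def2-TZVP//B3LYP-D3(BJ)/def2-SVP in the gas phase came out 12.3 kcal/mol too low.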